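On the board we have `C[C:4]1=[CH:9][CH:6]=[CH:1]C1.CCC[CH:8]=[O:2]>>CCC[C@@H:8]1[C@:4]2(C)C[C@@H:1]([CH:6]=[CH:9]2)[O:2]1`. C4 bears a methyl group and is joined to C9. C1 bears one hydrogen and is joined to C6, and a single methylene carbon links C1 and C4 in a five-membered ring. C8 carries a propyl chain and a hydrogen, and O2 is double-bonded to it.

The step drawn here, read from left to right, is a hetero-Diels-Alder reaction of a diene with a heterodienophile.

Two bonds form, C4-C8 and C1-O2. C8-O2 drops to a single bond, C4-C9 and C6-C1 drop to single bonds, and C9-C6 rises to a double bond. We follow the exo path, where the reacting atoms form a ring of six atoms at the transition state.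

How high should this climb be from the structures alone? The forecaster reasoned that the carbonyl group would be a poor dienophile because its pi bond was strong. It expected the methyl group on C4 and the propyl chain on C8 to add somewhat to the barrier. It thought a ring holding its diene termini in the reacting conformation would keep the barrier from climbing further. The forecaster judged that the bicyclic product would carry a cost, but it reasoned that two sigma bonds should still outweigh two pi bonds. The forecaster concluded that the climb should be clear, and it expected the reaction to end downhill.

Before any energy we fix our terms: energies are given in electronic energy at ωB97M-V/def2-TZVP//B3LYP-D3(BJ)/def2-SVP in the gas phase and a barrier is counted from the separated molecules, unless something else is named. The calculation gives a barrier of 23.5 kcal/mol above the separated molecules, in electronic energy at ωB97M-V/def2-TZVP//B3LYP-D3(BJ)/def2-SVP in the gas phase. The blind forecast of 27.0 kcal/mol for the barrier in electronic energy above the separated molecules at ωB97M-V/def2-TZVP//B3LYP-D3(BJ)/def2-SVP in the gas phase proved 3.5 kcal/mol too high.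

Now we move the zero to the pair of molecules already in contact. The saddle point then stands at a barrier of 28.4 kcal/mol above the complex of the two partners, in electronic energy at ωB97M-V/def2-TZVP//B3LYP-D3(BJ)/def2-SVP in the gas phase. How far apart do the two zeros lie? Counted from the complex of the two partners the barrier in electronic energy at B3LYP-D3(BJ)/def2-SVP in the gas phase is 6.0 kcal/mol higher than counted from the separated molecules. Keep basis-set superposition in mind: with a double-zeta basis, partners that sit close use each other's basis functions, so the complex and the saddle point both come out a few kcal/mol too low relative to the separated molecules.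

Next we keep the structures and change the method. Keeping the structures of the saddle point and of the minima on both sides as B3LYP-D3(BJ)/def2-SVP gave them, the barrier in electronic energy above the separated molecules in the gas phase is 20.4 kcal/mol at B3LYP-D3(BJ)/def2-SVP, 19.3 kcal/mol at B3LYP-D3(BJ)/6-31G(d), 23.1 kcal/mol at ωB97X-D/def2-SVP and 23.5 kcal/mol at ωB97M-V/def2-TZVP. We take the shifts one at a time, starting with the basis set. With B3LYP-D3(BJ)/def2-SVP as the reference, B3LYP-D3(BJ)/6-31G(d)//B3LYP-D3(BJ)/def2-SVP gives a barrier, counted from the separated molecules, that is 1.1 kcal/mol lower, in electronic energy in the gas phase. Next in line, with B3LYP-D3(BJ)/def2-SVP as the reference, ωB97X-D/def2-SVP//B3LYP-D3(BJ)/def2-SVP gives a barrier, counted from the separated molecules, that is 2.7 kcal/mol higher, in electronic energy in the gas phase.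

Last we bring in a surrounding medium. At B3LYP-D3(BJ)/def2-SVP, in electronic energy, a conductor-like polarizable continuum model of toluene in place of the gas phase moves the barrier, counted from the separated molecules, by 0.6 kcal/mol: the two values count as about the same. Staying with that solvent, at B3LYP-D3(BJ)/def2-SVP, in electronic energy, the SMD (solvation model based on density) continuum model of toluene in place of the gas phase raises the barrier, counted from the separated molecules, by 1.8 kcal/mol. Finally, at B3LYP-D3(BJ)/def2-SVP, in electronic energy, the SMD (solvation model based on density) continuum model of acetonitrile in place of the gas phase raises the barrier, counted from the separated molecules, by 2.0 kcal/mol.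

Where does the step lead? The path closes with a -5.5 kcal/mol reaction energy between the minima at the two ends of the path, in electronic energy at ωB97M-V/def2-TZVP//B3LYP-D3(BJ)/def2-SVP in the gas phase. The geometry's own method gives a -1.2 kcal/mol reaction energy between the minima at the two ends of the path, in electronic energy at B3LYP-D3(BJ)/def2-SVP in the gas phase. The separated sides give a -10.4 kcal/mol reaction energy between the separate, relaxed molecules of the two sides, in electronic energy at ωB97M-V/def2-TZVP//B3LYP-D3(BJ)/def2-SVP in the gas phase. The blind forecast of -11.0 kcal/mol for the reaction energy in electronic energy between the separate, relaxed molecules of the two sides at ωB97M-V/def2-TZVP//B3LYP-D3(BJ)/def2-SVP in the gas phase proved 0.6 kcal/mol too low, which counts as a hit.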